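The bonds that have to be made and broken all stand in the reaction as drawn: `O=C(C(F)(F)F)[C:7]1=[CH:13][CH2:11][CH2:4][CH:5]=[CH:1]1.N#C/[CH:3]=[CH:12]\C#N>>O=C(C(F)(F)F)[c:7]1[cH:13][cH:11][cH:4][cH:5][cH:1]1.N#C[CH2:3][CH2:12]C#N`. The step drawn here, read from left to right, is a transfer of two hydrogens from a dihydroarene to an alkene, drawn as one step.

Two bonds form, H11-C3 and H4-C12, and two break, H11-C11 and C4-H4. The molecule that gives up the two hydrogens is `O=C([C:7]1=[CH:13][CH2:11][CH2:4][CH:5]=[CH:1]1)C(F)(F)F`, a cyclohexadiene whose six ring carbons run C7, C13, C11, C4, C5, C1. Its two double bonds as drawn are C7-C13 and C5-C1. C7 bears the trifluoroacetyl group, a ketone carbonyl that carries a trifluoromethyl group, while C13, C5 and C1 each bear one hydrogen. C11 and C4 are neighbouring methylene carbons, C11 bonded to C13 and C4 bonded to C5. Each holds two hydrogens and gives up one: H11 leaves C11 and H4 leaves C4. Counted along the ring, C11 stands two bonds from C7, and C4 stands three bonds from C7 by either path.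

The molecule that takes up the hydrogens is `N#C/[CH:3]=[CH:12]\C#N`. Its C3 and C12 are joined by a double bond, and each bears one hydrogen and one cyano group, the two cyano groups drawn cis. H11 arrives at C3 and H4 at C12.

New on the ring side is a benzene ring, `O=C([c:7]1[cH:13][cH:11][cH:4][cH:5][cH:1]1)C(F)(F)F`, with the trifluoroacetyl group on C7. C11-C4, C11-C13 and C4-C5 gain double-bond character, and C5-C1 and C7-C13 become bonds of that benzene ring. On the other side, C3-C12 drops to a single bond. C3 and C12 are now methylene carbons, each with its cyano group, in `N#CCCC#N`.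

The geometries come from B3LYP-D3(BJ)/def2-SVP; the barriers, electronic energies in the gas phase, count from the separated molecules. This step's barrier is 20.4 kcal/mol at B3LYP-D3(BJ)/def2-SVP and 25.1 kcal/mol at B3LYP-D3(BJ)/def2-TZVP: it moves by +4.7 kcal/mol. The class's own record, 32 steps computed alike: a median move of +4.1 kcal/mol, eight of ten from +3.4 kcal/mol to +4.9 kcal/mol: this step lies inside that span. Add the class's median to a barrier at B3LYP-D3(BJ)/def2-SVP: in eight of ten or more of these steps the sum lay within 0.8 kcal/mol of the barrier at B3LYP-D3(BJ)/def2-TZVP; on a next step of the class allow for as much. This step's own sum, 24.5 kcal/mol, misses its barrier at B3LYP-D3(BJ)/def2-TZVP by 0.6 kcal/mol: within the allowance; without the median added the miss is 4.7 kcal/mol; this step is itself among the 32 steps counted.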